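`CC(C)(C)Oc1ccc[c:1]([N:7]=[N+:9]=[N-:5])[n:4]1`

The ring nitrogen N4 has a substituted carbon on each side: C1 carries the azide through N7, and the carbon on its other side carries a tert-butoxy group. The reaction as drawn is `CC(C)(C)Oc1ccc[c:1]([N:7]=[N+:9]=[N-:5])[n:4]1>>CC(C)(C)Oc1ccc[c:1]2[n:7][n:9][n:5][n:4]12`. The azide chain runs from C1 through N7 and N9 to the end nitrogen N5, and the drawing closes N5 onto N4. The new bond is N4-N5. On the right, the pyridine ring has picked up a fused five-membered ring, and the tert-butoxy group is still in place, untouched.

The step drawn here, read from left to right, is an azide-tetrazole ring closure.

A chemist holding this azide has plain questions. How high is the barrier to closing that ring? How far does the number differ from one level of theory to another? What does the reaction energy come to at each level?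

The saddle point and the minima on both sides were optimised at B3LYP-D3(BJ)/def2-SVP in the gas phase, and every other level here is a single point on those geometries. Unless something else is named, barriers are counted from the reactant at its lowest located minimum and given in electronic energy, in the gas phase, at B3LYP-D3(BJ)/def2-SVP.

Closing N4-N5 faces a barrier that comes to 25.1 kcal/mol in electronic energy above the reactant at its lowest located minimum at B3LYP-D3(BJ)/def2-SVP in the gas phase. The first single point returns a barrier that comes to 26.0 kcal/mol in electronic energy above the reactant at its lowest located minimum at B3LYP/def2-SVP//B3LYP-D3(BJ)/def2-SVP in the gas phase. The other single point gives a barrier that comes to 24.1 kcal/mol in electronic energy above the reactant at its lowest located minimum at PBE0-D3(BJ)/def2-TZVP//B3LYP-D3(BJ)/def2-SVP in the gas phase.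

Now the closed ring itself. For the fused product the calculation has a reaction energy of 8.5 kcal/mol in electronic energy between the reactant and the product, each at its lowest located minimum at B3LYP-D3(BJ)/def2-SVP in the gas phase. Beside it stands a reaction energy of 9.8 kcal/mol in electronic energy between the reactant and the product, each at its lowest located minimum at B3LYP/def2-SVP//B3LYP-D3(BJ)/def2-SVP in the gas phase. The last of the three is a reaction energy of 3.2 kcal/mol in electronic energy between the reactant and the product, each at its lowest located minimum at PBE0-D3(BJ)/def2-TZVP//B3LYP-D3(BJ)/def2-SVP in the gas phase.

One question remains on the barrier: how far does the dispersion term move it? At B3LYP-D3(BJ)/def2-SVP, in electronic energy, the D3(BJ) dispersion term moves the barrier, counted from the reactant at its lowest located minimum, by 0.9 kcal/mol: the two values count as about the same.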